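The question is through which bond changes, which transition state and which barrier the step `N#CC[C:5]#[N+:1][CH-:7][C:3]1=[C:9]([CH3:4])CCCC1>>N#CC/[CH:5]=[N:1]/[CH:7]=[C:3]1/CCCC[C:9]1=[CH2:4]` proceeds.

H4-C5 has to form and H4-C4 has to break. As drawn, from left to right, this step is a [1,6] shift of hydrogen from a methyl group, cis to the dipole on the far carbon of the vinyl group, to the nitrile carbon of a C-vinyl nitrile ylide, giving a 2-azatriene. In the drawing, H4 starts on C4, the methyl carbon attached to the ring carbon C9, and ends on C5, the nitrile carbon, which carries a cyanomethyl group. The ring of the reactant has six carbon atoms and stays intact in the product. C3 is the ring neighbour of C9 and bears C7, and the chain runs on from C7 through N1 to C5. In the same step C5-N1 drops from a triple to a double bond, C4-C9 rises to a double bond, C9-C3 drops to a single bond and C3-C7 rises to a double bond, so C4 ends as a methylene group on the ring.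

The open questions are these. How long are the two bonds to H4 at the transition state? How far has each come, and where does the saddle point lie between reactant and product? What charge does H4 carry on its way? How high is the barrier, and where does the step end?

The saddle point in the calculation has a single imaginary frequency of 1068i cm-1, and its geometry has H4-C5 at 1.40 Å and H4-C4 at 1.31 Å at the transition state. For scale, the minima at the ends of the path have H4-C4 measuring 1.11 Å at the reactant end of the path and H4-C5 measuring 1.10 Å at the product end of the path.

How far has each bond come? Charges are IAO charges and bond orders are Wiberg bond orders in the IAO basis, at B3LYP-D3(BJ)/def2-SVP. The saddle point carries an H4-C5 bond order of 0.41 at the transition state and an H4-C4 bond order of 0.51. H4-C5 has made 45% of its change in bond order, and H4-C4 has made 46% of its change in bond order. Which of the two has come further? At the transition state, H4-C4 and H4-C5 are about equally far along. The step has a synchronicity of 0.99 at the transition state.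

And the chain between the two ends of the shift? Its geometry at the saddle point has a C4-C9 bond order of 1.24 at the transition state and a C3-C7 bond order of 1.26. Beside these stand a C9-C3 bond order of 1.50 and a C7-N1 bond order of 1.45. Where does this place the saddle point on the path? The saddle point is central, and the path runs in one stage.

What of the charges on the atoms involved? The calculation puts 0.13 e on H4 at the reactant end of the path and 0.13 e on H4 at the transition state. The carbon that gives up the hydrogen has -0.39 e on C4 at the reactant end of the path and -0.35 e on C4 at the transition state. The carbon that receives it has -0.08 e on C5 at the reactant end of the path and 0.00 e on C5 at the transition state.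

The energies remain. The setting, unless another is named: free energy (low modes after Grimme, 1 atm), ωB97M-V/def2-TZVP//B3LYP-D3(BJ)/def2-SVP, the gas phase, with a barrier measured from the minimum at the reactant end of the path. How high is the barrier? In the calculation, level after level on the same structures (the saddle point and the minima on both sides, from B3LYP-D3(BJ)/def2-SVP), the barrier in free energy (low modes after Grimme, 1 atm) above the minimum at the reactant end of the path in the gas phase reads 11.5 kcal/mol at B3LYP-D3(BJ)/def2-SVP, 15.0 kcal/mol at M06-2X/6-31G(d), 11.3 kcal/mol at PBE0-D3(BJ)/def2-TZVP, 13.1 kcal/mol at ωB97X-D/def2-SVP and 16.1 kcal/mol at ωB97M-V/def2-TZVP. Where does the step end? It closes with a -16.5 kcal/mol reaction energy in free energy (low modes after Grimme, 1 atm) between the minima at the two ends of the path at ωB97M-V/def2-TZVP//B3LYP-D3(BJ)/def2-SVP in the gas phase.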